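`[BH3-:6][NH3+:7].COC[C:9](c1ccoc1)=[O:3]`

Which bonds have to be made and broken at H6, H7, C9 and O3 when these two molecules react, `[BH3-:6][NH3+:7].COC[C:9](c1ccoc1)=[O:3]>>[BH2:6][NH2:7].COC[C@H:9](c1ccoc1)[OH:3]`?

As drawn, from left to right, this step is a transfer of two hydrogens from an amine borane to a carbonyl group.

Two bonds break and two form. B6-H6 breaks and H6-C9 forms, taking H6 from boron to the carbonyl carbon. H7-N7 breaks and H7-O3 forms, taking H7 from nitrogen to the carbonyl oxygen. C9-O3 drops to a single bond. The amine borane `[BH3-:6][NH3+:7]` has three hydrogens on boron and three on nitrogen; as drawn, B6 bears the formal negative charge and N7 the formal positive one. The ketone `COC[C:9](=[O:3])c1ccoc1` has C9 as its carbonyl carbon. Beyond O3, C9 bears a methoxymethyl group and a five-membered furan ring, joined through a ring carbon that is one atom removed from the ring oxygen. In the alcohol `COC[C@@H:9]([OH:3])c1ccoc1`, C9 is a new stereocentre that bears the former H6 and the hydroxyl group of O3. In `[BH2:6][NH2:7]`, B6 and N7 have two hydrogens each, and neither atom carries a formal charge.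

Counted from the separated molecules: electronic energies, gas phase, geometries from B3LYP-D3(BJ)/def2-SVP throughout. 2.8 kcal/mol at B3LYP-D3(BJ)/def2-SVP, 8.1 kcal/mol at ωB97M-V/def2-TZVP: this step's barrier moves by +5.3 kcal/mol between the two. Of its class 53 steps are computed alike: for them that move has a median of +5.4 kcal/mol, and eight of ten lie between +5.1 kcal/mol and +6.2 kcal/mol: this step lies inside that span. Take the barrier at B3LYP-D3(BJ)/def2-SVP of a next step computed alike and add the median of its class; the barrier at ωB97M-V/def2-TZVP should lie within 0.8 kcal/mol of that: eight of ten or more of the counted steps lay inside. With nothing added this step's barriers at B3LYP-D3(BJ)/def2-SVP and at ωB97M-V/def2-TZVP lie 5.3 kcal/mol apart; once the median is added the distance is 0.1 kcal/mol (the sum: 8.2 kcal/mol): within the allowance. This step is one of the 53 steps counted.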